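`CC(=O)[C:7]#[N+:4][O-:8].C[C:1](C#N)=[CH2:2]`

Two bonds have to be made here, C7-C1 and O8-C2, in `CC(=O)[C:7]#[N+:4][O-:8].C[C:1](C#N)=[CH2:2]>>CC(=O)[C:7]1=[N:4][O:8][CH2:2][C@:1]1(C)C#N`. As drawn, from left to right, this step is a 1,3-dipolar cycloaddition of a nitrile oxide to an alkene. On the left stand two separate molecules. The first is the nitrile oxide, a chain of C7, N4 and O8, with a triple bond from C7 to N4, a positive formal charge on N4 and a negative formal charge on O8. An acetyl group sits on C7. The second is the alkene, with a double bond between C1 and C2. C2 is a methylene end with two hydrogens, while C1 carries a methyl group and a cyano group. On the right stands one neutral molecule, a five-membered ring that runs C7, N4, O8, C2, C1 and back to C7. No atom leaves its partner in this step. C1-C2 drops to a single bond. C7-N4, triple on the left, is drawn double in the ring. The formal charges on N4 and O8 are gone. In the ring, C1 has four carbon neighbours: C7, C2, the methyl carbon and the cyano carbon. The drawing gives C1 one defined configuration. Each reaction energy is taken between the separate, relaxed molecules of the two sides; electronic energies in the gas phase are used throughout; both levels are run on one set of geometries, from B3LYP-D3(BJ)/def2-SVP. At B3LYP-D3(BJ)/def2-SVP this step's reaction energy is -40.2 kcal/mol; at B3LYP-D3(BJ)/def2-TZVP it is -35.4 kcal/mol: the reaction energy shifts by +4.8 kcal/mol. Within the class, over 1,539 counted steps, the median shift is +4.4 kcal/mol and eight of ten fall between +3.3 kcal/mol and +5.6 kcal/mol; this step is among those counted and lies inside that span. For a further step of this class, add 4.4 kcal/mol to the value at B3LYP-D3(BJ)/def2-SVP, and the result estimates that step's reaction energy at B3LYP-D3(BJ)/def2-TZVP, give or take 1.2 kcal/mol, as far as that span reaches from the median; such a margin covers the move from one level to the other and says nothing of the error left at the second. Worked on this step, -40.2 kcal/mol plus 4.4 kcal/mol makes -35.8 kcal/mol; at B3LYP-D3(BJ)/def2-TZVP the calculation gives -35.4 kcal/mol; the two values lie 0.4 kcal/mol apart, inside the margin. This step's reaction energy is better taken from ωB97M-V/def2-TZVP, which on the same geometries gives -47.5 kcal/mol.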